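In `C[C:9](=[O:4])[N-:8][N+:5]#[C:6]c1ccccc1Cl>>C[c:9]1[o:4][c:6](-c2ccccc2Cl)[n:5][n:8]1` the one bond to be made is C6-O4, and no bond is broken outright. The step drawn here, read from left to right, is a ring closure of an N-acyl nitrile imine to a 1,3,4-oxadiazole. The reactant is an open chain, a nitrile imine carrying an acetyl group on N8. C9 is the carbonyl carbon of that acetyl group: it bears a methyl group, holds O4 by a double bond and is joined to N8 by a single bond. N8 carries a formal negative charge and is bonded to N5, which carries a formal positive charge. N5 is tied to C6 by a triple bond, and C6 bears a phenyl ring with a chlorine atom on the ring carbon next to the point of attachment. The product is an oxadiazole with a five-membered ring and no formal charges. O4 is bonded to both C9 and C6 in the product, and N5 and N8 stand side by side in the ring between those two carbons. As drawn in the product, C9-O4 drops to a single bond, N8-C9 rises to a double bond, and C6-N5 is a double bond where the reactant has a triple bond. The energies are electronic, in the gas phase; a reaction energy is the difference between the reactant and the product, each at its lowest located minimum; one set of geometries, optimised at B3LYP-D3(BJ)/def2-SVP, serves both levels. For this step the calculation gives a reaction energy of -29.9 kcal/mol at B3LYP-D3(BJ)/def2-SVP and of -38.9 kcal/mol at ωB97M-V/def2-TZVP; that is a shift of -9.0 kcal/mol. Among the 134 steps counted for this class, the shift has a median of -8.9 kcal/mol, eight of ten from -9.7 kcal/mol to -8.1 kcal/mol; this step is among those counted and lies inside that span. As to a further step of the class, take 8.9 kcal/mol off the value at B3LYP-D3(BJ)/def2-SVP, and the result estimates that step's reaction energy at ωB97M-V/def2-TZVP, with a margin of 0.8 kcal/mol, that span's farthest reach from its median; it is the shift's spread that the margin measures: how near either level comes to the true value is another matter. Applied to this step, the rule turns -29.9 kcal/mol into -38.8 kcal/mol (less 8.9 kcal/mol); the calculation at ωB97M-V/def2-TZVP has -38.9 kcal/mol; the difference, 0.1 kcal/mol, is inside the margin.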